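In `CC[n:4]1[n:7][c:5](-c2ccc(Br)cc2)[o:6][c:1]1=O>>CC[N-:4][N+:7]#[C:5]c1ccc(Br)cc1.O=[C:1]=[O:6]`, an ethyl group sits on N4, a para-bromophenyl group on C5 and a carbonyl oxygen outside the ring on C1. The step drawn here, read from left to right, is a loss of carbon dioxide from a 1,3,4-oxadiazol-2(3H)-one to a nitrile imine. The reactant `CC[n:4]1[n:7][c:5](-c2ccc(Br)cc2)[o:6][c:1]1=O` is a five-membered ring of two nitrogen atoms, two carbon atoms and one oxygen atom, and it carries no formal charge. Its benzene ring stands on the heterocycle as a substituent, with the bromine para to the link. Within the heterocycle, N4 is bonded to N7 and C1, N7 to C5, and O6 to both C5 and C1. C1 therefore lies between N4 and O6, and C5 lies between N7 and O6. Two ring bonds must break in this step: C5-O6 and N4-C1. Their cleavage opens the ring and divides it into two molecules. C1, O6 and the carbonyl oxygen separate as `O=[C:1]=[O:6]`, in which C1-O6 rises to a double bond and C1 bears two doubly bonded oxygen atoms. N4, N7 and C5 make up the open chain `CC[N-:4][N+:7]#[C:5]c1ccc(Br)cc1`. There, C5-N7 is drawn as a triple bond, C5 bears the bromophenyl group, N7 bears a formal positive charge, and N4 bears the ethyl group and a formal negative charge. Both barriers count from the reactant at its lowest located minimum, at B3LYP-D3(BJ)/def2-SVP in the gas phase, with geometries and harmonic frequencies of that level; in this class one molecule passes through the saddle point. To the electronic barrier is added the change in zero-point energy, the energy that a molecule's vibrations keep even at absolute zero. -3.1 kcal/mol: that is the correction of this step, whose barrier is 54.9 kcal/mol in electronic energy and 51.8 kcal/mol with zero-point energy. 92 steps counted for the class: a median correction of -3.3 kcal/mol, four in five between -3.6 kcal/mol and -3.0 kcal/mol; this step's correction lies inside that range. To estimate a further step of this class, take 3.3 kcal/mol off its electronic barrier and expect to be within 0.3 kcal/mol, as for at least four in five counted steps. The rule's answer for this step is 51.6 kcal/mol, the calculated barrier 51.8 kcal/mol; they part by 0.2 kcal/mol: inside the margin.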